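Halogen swap on a ketene, notes for later. Read the drawings first. The ketene `O=[C:9]=[CH:7]F` carries fluorine on C7, and `O=[C:9]=[CH:7]Br` carries bromine on that same atom. C7 also holds one hydrogen and is double-bonded to C9, which holds the ketene oxygen. The partner in both members is the aldehyde `COC([CH:2]=[O:5])OC`: C2 is its carbonyl carbon, O5 its carbonyl oxygen, and next to C2 stands a carbon with two methoxy groups and one hydrogen. Two bonds form, C7-C2 and C9-O5. C7-C9 drops to a single bond, and C2-O5 drops to a single bond too. The product is a four-membered lactone. The one change sits directly on an atom that gains a bond.

From the structures alone, the forecaster reasoned that the halogen would act mainly through negative charge developing on C7. Polarizable bromine should stabilise that charge well. The compact lone pairs of fluorine should repel it. The forecaster thought that the inductive pull of fluorine would make C9 somewhat more electrophilic toward O5. It reasoned that pi donation from fluorine would counteract this pull. The forecaster concluded that the bromo member would have the lower barrier. The forecaster guessed that a definite gap would separate the two barriers.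

The level is ωB97M-V/def2-TZVP//B3LYP-D3(BJ)/def2-SVP in the gas phase and the energies are given in electronic energy, unless something else is named; a barrier is counted from the separated molecules. As for the direction of the effect, the blind forecast that the bromo member would have the lower barrier does not hold: the barrier in electronic energy above the separated molecules at ωB97M-V/def2-TZVP//B3LYP-D3(BJ)/def2-SVP in the gas phase for the fluoro member, 11.4 kcal/mol, is lower than that for the bromo member, 19.1 kcal/mol. The blind forecast of 2.0 kcal/mol for the gap by which the bromo member would lie below the other, both barriers taken in electronic energy above the separated molecules at ωB97M-V/def2-TZVP//B3LYP-D3(BJ)/def2-SVP in the gas phase, came out 9.7 kcal/mol too large. In the calculation, going from one member to the other, the barrier in electronic energy above the separated molecules at ωB97M-V/def2-TZVP//B3LYP-D3(BJ)/def2-SVP in the gas phase of the bromo member lies 7.7 kcal/mol above that of the fluoro member.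

Now the two transition states, one at a time. The charges are IAO charges and the bond orders are of Wiberg's kind, in the IAO basis, at B3LYP-D3(BJ)/def2-SVP. The calculation finds that the two members are about the same in the mean share of their change in bond order that the two forming bonds have made and the charge on C2, all at the transition state. Also, the transition state is early in both members.

The halogen sits on C7. Next, then, the charge on that atom: the charge on C7 at the transition state of the fluoro member, -0.03 e, is more positive than that at the transition state of the bromo member, -0.37 e. Over at the aldehyde end, the atom to check is O5, where the charge on O5 at the transition state of the bromo member, -0.42 e, is more negative than that at the transition state of the fluoro member, -0.39 e. What about the evenness with which the bonds change? Here the synchronicity at the transition state of the fluoro member, 0.82, is smaller than that at the transition state of the bromo member, 0.99.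

On to the far end of the step, with the four-membered ring closed: the reaction energy in electronic energy between the separate, relaxed molecules of the two sides at ωB97M-V/def2-TZVP//B3LYP-D3(BJ)/def2-SVP in the gas phase for the fluoro member, -47.4 kcal/mol, is lower than that for the bromo member, -39.0 kcal/mol. A second computed pair of barriers belongs in these notes as well: the barrier in electronic energy above the separated molecules at B3LYP-D3(BJ)/def2-SVP in the gas phase for the fluoro member, 6.9 kcal/mol, is lower than that for the bromo member, 15.5 kcal/mol.

One reacting atom remains, the central carbon of the ketene. At that atom, the charge on C9 at the transition state of the bromo member, 0.47 e, is more positive than that at the transition state of the fluoro member, 0.41 e. Does the barrier go along with the charge on C9?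

In this pair the lower barrier in electronic energy above the separated molecules at ωB97M-V/def2-TZVP//B3LYP-D3(BJ)/def2-SVP in the gas phase goes with the less positive charge on C9 at the transition state.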